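`CC(C)(C)O[C:7](=[CH2:2])[CH2:8][S:4][C:5]#[N:9]>>CC(C)(C)O[C:7]([CH2:2][N:9]=[C:5]=[S:4])=[CH2:8]`

`C[C:7](=[CH2:2])[CH2:8][S:4][C:5]#[N:9]>>C[C:7]([CH2:2][N:9]=[C:5]=[S:4])=[CH2:8]`

The pair shown is made of two reactions of a single class: from left to right as drawn, a [3,3]-sigmatropic rearrangement of an allylic cyanate or thiocyanate to an isocyanate or isothiocyanate each time.

The single change between the two structures is the group on C7: a tert-butoxy group in the tert-butoxy member, a methyl group in the methyl member. On the left-hand side of each reaction stands an allylic thiocyanate: sulfur S4 links the cyano group, C5 and N9, to the methylene carbon C8, and C8 is joined to C7, which carries a double bond to the methylene end C2. On the right-hand side of each stands an allylic isothiocyanate: C2 bears the nitrogen N9 of a nitrogen-carbon-sulfur chain, and C8 is the methylene end. For both reactions alike, the right-hand side has the new bond N9-C2, and the bond S4-C8 is lost. C7-C2 drops to a single bond, and C8-C7 rises to a double bond. C5-S4 rises to a double bond, and N9-C5, a triple bond on the left-hand side, is a double bond on the right-hand side. The changed group stands on C7 on both sides: on an atom whose bonds change, next to C2 and C8, the two atoms that carry the bond formed and the bond lost.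

Lower means more negative or less positive, and a lower member is named only where the two differ by more than 1.0 kcal/mol; one definition serves both members: right-hand side less left-hand side, taken between the reactant and the product, each at its lowest located minimum; structures are not part of the comparison: reactants and products are the gas-phase ones in both media; neither the kind of energy nor the level changes: each number is an electronic reaction energy at B3LYP-D3(BJ)/def2-SVP. In the gas phase, -12.9 kcal/mol is computed as the reaction energy of the tert-butoxy member, -11.6 kcal/mol as that of the methyl member, so that the tert-butoxy member lies 1.3 kcal/mol lower. The reaction energies in a conductor-like polarizable continuum model of toluene are -11.6 kcal/mol (the tert-butoxy member) and -10.1 kcal/mol (the methyl member); the difference comes to 1.5 kcal/mol, and the lower value belongs to the tert-butoxy member. Run the methyl member's reaction forwards and the tert-butoxy member's backwards, on paper: the energy of that exchange is the methyl member's reaction energy less the tert-butoxy member's. Between the gas phase and the conductor-like model of toluene the shifts in reaction energy are +1.3 kcal/mol for the tert-butoxy member, +1.5 kcal/mol for the methyl member; with its sign, the difference is +1.3 kcal/mol before and +1.5 kcal/mol after the change, 0.2 kcal/mol apart. For this class the count runs over 205 pairs, which draw on 147 reactions: the median shift of a reaction energy is 1.5 kcal/mol in size, the median change of a difference 0.2 kcal/mol; eight in ten differences change by 0.5 kcal/mol or less; a lower member is named in the gas phase in 151 pairs; in the conductor-like model of toluene that member stays lower in 143, gives way in none, and the call is too close in 8; this pair was itself counted. In the case of one more pair from this class, estimate the difference in the conductor-like model of toluene by the one in the gas phase; eight times out of ten the two lie within 0.5 kcal/mol; the lower member stays the lower in 143 of 151 pairs that can be ranked; for a single reaction energy the median shift is 1.5 kcal/mol, two times the difference's 0.2 kcal/mol or more; the accuracy of the continuum model is not what these counts test. This pair: a change of 0.2 kcal/mol in the difference, within the 0.5 kcal/mol that covers eight pairs in ten; the tert-butoxy member stays the lower member, in the gas phase and in the conductor-like model of toluene.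

How often such an estimate holds was counted on some computed cases of the class; for further cases it may hold less often.

B3LYP-D3(BJ)/def2-SVP puts the gas-phase reaction energies too low: on the same geometries ωB97M-V/def2-TZVP gives -5.2 kcal/mol for the tert-butoxy member and -3.8 kcal/mol for the methyl member.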